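`C[C:2](=[O:8])[C:5](C(F)(F)F)=[C:10]=[O:3].[CH:7]#[CH:9]>>C[c:2]1[o:8][cH:7][cH:9][c:10](=[O:3])[c:5]1C(F)(F)F`

`C[C:2](=[O:8])[C:5](C(F)F)=[C:10]=[O:3].[CH:7]#[CH:9]>>C[c:2]1[o:8][cH:7][cH:9][c:10](=[O:3])[c:5]1C(F)F`

The two reactions shown share their class: either one, taken from left to right as drawn, is a [4+2] cycloaddition of an alpha-oxoketene with an alkyne to a 4H-pyran-4-one.

Both reactions use the same alkyne, acetylene, with C7 and C9 joined by a triple bond. Beside it on the left of the trifluoromethyl member and of the difluoromethyl member stands the alpha-oxoketene: C5 is double-bonded to C10, C10 is double-bonded to O3, and C5 also carries C2, the carbonyl carbon of an acetyl group, with O8 as its oxygen. The right-hand side of each reaction is one molecule with a six-membered ring that holds one oxygen. Two bonds are new on the right, the same in both members: O8-C7 and C10-C9. The ring runs O8, C7, C9, C10, C5, C2. No pair of atoms bonded on the left is left unbonded on the right. O8-C2 drops to a single bond, C5-C10 drops to a single bond, C2-C5 rises to a double bond, and C7-C9 is a double bond on the right. One group is changed from member to member: a trifluoromethyl group in the trifluoromethyl member, a difluoromethyl group in the difluoromethyl member. On the left it stands on C5, an atom whose bonds change. On the right it stands on that same atom, the ring carbon between C2 and C10.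

Lower means further towards the negative; at 1.0 kcal/mol or less apart, two reaction energies are too close to call; a reaction energy is, for both members, the difference between the separate, relaxed molecules of the two sides, left-hand side subtracted from right-hand side; the four reaction energies are electronic energies, computed at B3LYP-D3(BJ)/def2-SVP; in the solvent model no structure is relaxed again: reactants and products stand as optimised in the gas phase.

The trifluoromethyl member has a reaction energy of -63.4 kcal/mol in the gas phase, the difluoromethyl member one of -67.1 kcal/mol, so that the difluoromethyl member lies 3.7 kcal/mol lower.

The reaction energies in a conductor-like polarizable continuum model of acetonitrile are -64.5 kcal/mol (the trifluoromethyl member) and -65.5 kcal/mol (the difluoromethyl member); with a difference of 1.0 kcal/mol no lower member is named.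

Run the difluoromethyl member's reaction forwards and the trifluoromethyl member's backwards, on paper: the energy of that exchange is the difluoromethyl member's reaction energy less the trifluoromethyl member's.

The shifts from the gas phase to the conductor-like model of acetonitrile are -1.1 kcal/mol (the trifluoromethyl member) and +1.6 kcal/mol (the difluoromethyl member); that takes the difference from -3.7 kcal/mol to -1.0 kcal/mol: a change of 2.7 kcal/mol.

The count for this class covers 333 pairs built from 229 reactions: 0.4 kcal/mol is the median size of a difference's change, 0.9 kcal/mol that of a reaction energy's shift; in eight pairs out of ten the change is 1.1 kcal/mol or less; 217 pairs can be ranked in the gas phase, and in the conductor-like model of acetonitrile the ranking is unchanged in 196, reversed in 1 and lost, as too close, in 20; this pair was itself counted.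

On a further pair from this class, take the difference as it stands in the gas phase and use that value in the conductor-like model of acetonitrile: eight pairs out of ten stay within 1.1 kcal/mol; the lower member stays the lower in 196 of 217 pairs that can be ranked; for a single reaction energy the median shift is 0.9 kcal/mol, two times the difference's 0.4 kcal/mol or more; the 1.1 kcal/mol reflects how the differences scatter, not how accurate the continuum model is.

For this pair the rule is off by 2.7 kcal/mol, a miss outside the 1.1 kcal/mol that covers eight pairs in ten; the ranking that can be given in the gas phase, with the difluoromethyl member lower, is too close to call in the conductor-like model of acetonitrile.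

How often such an estimate holds was counted on some computed cases of the class; for further cases it may hold less often.

On the same geometries the more reliable ωB97M-V/def2-TZVP gives gas-phase reaction energies of -56.4 kcal/mol for the trifluoromethyl member and -60.2 kcal/mol for the difluoromethyl member.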